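On the board we have two small molecules, `C[CH2:9][C:5]#[N:3].[OH:2][CH2:7][CH3:11]>>[O:2]=[CH2:7].[CH4:11].C[CH:9]=[C:5]=[NH:3]`. One is a nitrile with an ethyl group on the cyano carbon, the other an alcohol with an ethyl group on the hydroxyl oxygen. As drawn, C11-H9 and H2-N3 form, while C9-H9, O2-H2 and C7-C11 break, and the products are an aldehyde, methane and a ketenimine. To fix our names, partner A is `C[CH2:9][C:5]#[N:3]`, which bears N3, C5, H9 and C9, and partner B is `[CH3:11][CH2:7][OH:2]`, which bears O2, H2, C7 and C11. We also keep in mind that at either end of the path the molecules lie side by side in one complex.

The IAO charges on the named atoms, at B3LYP-D3(BJ)/def2-SVP, in e, each at the reactant end of the path, at the transition state and at the product end: H9 0.16, 0.18, 0.14; C9 -0.26, -0.36, -0.30; C5 0.15, 0.16, 0.19; N3 -0.26, -0.38, -0.38; H2 0.35, 0.33, 0.27; O2 -0.55, -0.37, -0.34; C7 -0.01, 0.11, 0.16; C11 -0.38, -0.56, -0.54.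

C11 is the methyl carbon of the alcohol, the atom that ends up in methane, and among the named atoms C11 has become more negative by 0.18 e on the way to the transition state, more than any other. O2 is the hydroxyl oxygen next to the methylene carbon C7, and on the way to the transition state O2 has become more positive by 0.18 e: the largest such shift among the named atoms. For the alcohol taken as one fragment, the calculation finds that partner B as a whole bears a net charge of +0.24 e at the transition state: it has given up that much negative charge to the other partner.

Again reactant end, transition state, product end of the path: the Wiberg orders (IAO basis, at B3LYP-D3(BJ)/def2-SVP) of the bonds that change: C11-H9 0.00, 0.57, 0.97; H2-N3 0.02, 0.24, 0.83; C9-H9 0.92, 0.30, 0.01; O2-H2 0.84, 0.59, 0.05; C7-C11 1.03, 0.33, 0.00; C9-C5 1.06, 1.32, 1.77; C5-N3 2.87, 2.51, 2.11; C7-O2 0.98, 1.44, 1.97.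

The synchronicity at the transition state is 0.79: it is counted only over the bonds that form or break (C11-H9, H2-N3, C9-H9, O2-H2 and C7-C11), not over those that only change their order, and 1 would mean that all of them have gone through the same share of their change in bond order.

Reactant end of the path, transition state, product end: in that order, the sum of the Wiberg orders of the changing bonds that end at one atom: C11 (C11-H9 and C7-C11): 1.03, 0.90, 0.97, the transition state's neither the lowest nor the highest of the three by as much as 0.10; O2 (O2-H2 and C7-O2): 1.82, 2.03, 2.02, the transition state's neither the lowest nor the highest of the three by as much as 0.10.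

The reacting atoms close a ring of eight at the transition state, running through the cyano group, the two hydrogens in transit and the carbon chain of the alcohol. For this passage through the ring we read from the computed energies a barrier in electronic energy above the separated molecules at ωB97M-V/def2-TZVP//B3LYP-D3(BJ)/def2-SVP in the gas phase that comes to 91.4 kcal/mol.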